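`C/[N:8]=[CH:9]/[C:5](C1CCC1)=[C:1](/C)[CH3:2]`

What happens to the barrier of this hydrogen shift when the cyclobutyl group on C5 is replaced by a cyanomethyl group?

Begin with the drawing of the cyclobutyl member, `C/[N:8]=[CH:9]/[C:5](C1CCC1)=[C:1](/C)[CH3:2]>>C[NH:8]/[CH:9]=[C:5](/C1CCC1)[C:1](C)=[CH2:2]`. C5 carries the cyclobutyl ring and stands between C1 and C9. C1 carries two methyl groups, and one of them is C2, which holds H2. C9 carries one hydrogen and is double-bonded to N8, and N8 carries a methyl group. The other member, `C/N=C/C(CC#N)=C(C)C`, has a cyanomethyl group on C5 and is the same everywhere else.

In the drawn product the former H2 stands on N8: H2-N8 forms and H2-C2 breaks. C2-C1 and C5-C9 each rise to a double bond, while C1-C5 and C9-N8 each drop to a single bond. C5 lies two bonds from C2 and two bonds from N8, and the varied group hangs on C5.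

From these structures the forecaster reasoned that the group on C5 would act indirectly. The forecaster judged the cyanomethyl group an inductive withdrawer and the cyclobutyl group a mild donor. Electron density from the nitrogen lone pair should move toward C5 on the way to the product, and a withdrawing group there should accommodate it. The forecaster also thought that the wider, stiffer ring would resist the flattening of the chain. The forecaster concluded that the cyanomethyl member would have the lower barrier, and it guessed a size for the gap.

The level is ωB97M-V/def2-TZVP//B3LYP-D3(BJ)/def2-SVP in the gas phase and the energies are given in electronic energy, unless something else is named; a barrier is counted from the reactant at its lowest located minimum. The blind forecast that the cyanomethyl member would have the lower barrier does not hold: the barrier in electronic energy above the reactant at its lowest located minimum at ωB97M-V/def2-TZVP//B3LYP-D3(BJ)/def2-SVP in the gas phase for the cyanomethyl member, 32.0 kcal/mol, is higher than that for the cyclobutyl member, 27.7 kcal/mol. For the size of the gap, the blind forecast of 1.5 kcal/mol for the gap by which the cyanomethyl member would lie below the other, both barriers taken in electronic energy above the reactant at its lowest located minimum at ωB97M-V/def2-TZVP//B3LYP-D3(BJ)/def2-SVP in the gas phase, came out 5.8 kcal/mol too large.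

Between the two members directly, the barrier in electronic energy above the reactant at its lowest located minimum at ωB97M-V/def2-TZVP//B3LYP-D3(BJ)/def2-SVP in the gas phase of the cyanomethyl member lies 4.3 kcal/mol above that of the cyclobutyl member.

Now look inside each transition state. By bond order is meant the Wiberg bond order in the IAO basis, by charge the IAO charge, at B3LYP-D3(BJ)/def2-SVP. The varied group stands on C5, and the two bonds to ask about are the two that hold H2. Taking them member by member, at the transition state of the cyclobutyl member, H2-C2 and H2-N8 are about equally far along, and H2-C2 and H2-N8 are about equally far along at the transition state of the cyanomethyl member. The next question is where each saddle point stands on the path. The transition state is central in both members. Across the reacting atoms, the two members are about the same in the mean share of their change in bond order that the two forming and breaking bonds have made, the charge on H2, the charge on C2, the charge on N8 and the synchronicity, all at the transition state.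

What remains is where the step ends. Here the reaction energy in electronic energy between the reactant and the product, each at its lowest located minimum at ωB97M-V/def2-TZVP//B3LYP-D3(BJ)/def2-SVP in the gas phase for the cyanomethyl member, 5.9 kcal/mol, is higher than that for the cyclobutyl member, 1.4 kcal/mol.

A last check on the barriers themselves: the barrier in electronic energy above the reactant at its lowest located minimum at B3LYP-D3(BJ)/def2-SVP in the gas phase for the cyanomethyl member, 27.8 kcal/mol, is higher than that for the cyclobutyl member, 23.8 kcal/mol.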